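Question: follow the addition of `CCC(C)=C=O` to `CC1=CC1` along its computed path and say where the transition state lies, in what sequence the new bonds appear, and how high the barrier is.

Answer. Begin at the reactant end, with all bonds as drawn. The labelled reaction is `CC[C:7](C)=[C:1]=O.C[C:5]1=[CH:6]C1>>CC[C@:7]1(C)[C:1](=O)[C@H:6]2C[C@@:5]12C`. In `CC[C:7](C)=[C:1]=O`, C7 carries an ethyl and a methyl group and is doubly bonded to C1, which is in turn doubly bonded to oxygen. In `C[C:5]1=[CH:6]C1`, C5 and C6 share the double bond of a three-membered ring; C5 bears a methyl group and C6 a hydrogen. The product `CC[C@:7]1(C)[C:1](=O)[C@H:6]2C[C@@:5]12C` holds a four-membered ring made of C7, C1, C6 and C5, joined to the three-membered ring along the edge they share. Reading the two sides against each other, two bonds form: C7-C5 is a new bond, and C1-C6 is a new bond. C7-C1 drops to a single bond, and C6-C5 drops to a single bond. The carbonyl oxygen stays on C1.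

Three things are open. Where on the path is the top of the energy profile? How do the two new bonds stand there? Do they close as a pair or one by one?

Two conventions are needed for the answers. For the bonds, by bond order is meant the Wiberg bond order in the IAO basis, by charge the IAO charge. For the energies, unless something else is named, an energy here is an electronic energy at B3LYP-D3(BJ)/def2-SVP in the gas phase, and a barrier is counted from the complex of the two partners.

The place to look is the top of the profile, and there the two carbon-carbon distances that have to close. In the calculation, at 17% of the stretch of the path in which the bonds change the electronic energy at B3LYP-D3(BJ)/def2-SVP in the gas phase is 23.8 kcal/mol above the complex of the two partners, with C7-C5 at 3.13 Å (bond order 0.11), C1-C6 at 1.85 Å (0.47). The climb to this point is a barrier in electronic energy above the complex of the two partners at B3LYP-D3(BJ)/def2-SVP in the gas phase that comes to 23.8 kcal/mol. A single-point energy on the same geometries yields a barrier in electronic energy above the complex of the two partners at ωB97M-V/def2-TZVP//B3LYP-D3(BJ)/def2-SVP in the gas phase that comes to 27.5 kcal/mol.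

On the question of sequence, along the path C7-C5 lags behind C1-C6. What kind of profile goes with this? The computed answer is that the path runs in two stages through a single transition state, with no minimum between them.

What remains is the product end, where the four-membered ring has to be closed between the quaternary carbon of the ketene part and the methyl-bearing ring carbon. The quantities to look at are again the two distances with their bond orders, and the energy counted from the complex: at 98% of the stretch of the path in which the bonds change the electronic energy at B3LYP-D3(BJ)/def2-SVP in the gas phase is 11.2 kcal/mol below the complex of the two partners, with C7-C5 at 1.85 Å (bond order 0.81), C1-C6 at 1.48 Å (1.03).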